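Student: Which bonds have to be made and which broken in `[CH:6]#[N+:7][NH-:3].C[C:9](C#N)=[CH2:4]>>C[C@:9]1(C#N)[CH:6]=[N:7][NH:3][CH2:4]1`?

Tutor: C6-C9 and N3-C4 are the two bonds that have to be made. As drawn, from left to right, this step is a 1,3-dipolar cycloaddition of a nitrile imine to an alkene. Among the bonds already present, C6-N7 goes from a triple to a double bond and C9-C4 drops to a single bond. No bond is drawn as broken outright: every pair of atoms bonded on the left stays bonded on the right. N7-N3 is drawn as a single bond on both sides of the arrow.

Take the partners one at a time. The nitrile imine `[CH:6]#[N+:7][NH-:3]` is a chain of three heavy atoms. C6 carries one hydrogen and is triply bonded to N7. N7 holds the formal positive charge, and N3 carries one hydrogen and the formal negative charge. The two ends of this chain, C6 and N3, take up the new bonds, and N7 in the middle takes none.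

The alkene `C[C:9](C#N)=[CH2:4]` has its double bond between C9 and C4. C4 is a methylene end with two hydrogens. C9 is the substituted end and bears a methyl group and a cyano group, and neither group takes part in any bond change as drawn. So C6 joins the substituted end C9, and N3 joins the methylene end C4. At the saddle point the reacting atoms C6, N7, N3, C4 and C9 form a ring of five atoms.

The product `C[C@:9]1(C#N)[CH:6]=[N:7][NH:3][CH2:4]1` has a new five-membered ring, and both formal charges are gone. Its C9 now bears the methyl group, the cyano group, C4 and C6, and is drawn as a stereocentre.

Both barriers are electronic energies in the gas phase, counted from the separated molecules, on geometries from B3LYP-D3(BJ)/def2-SVP. 10.6 kcal/mol at B3LYP/def2-SVP, 4.6 kcal/mol at B3LYP-D3(BJ)/def2-SVP: this step's barrier moves by -6.0 kcal/mol between the two. The class's own record, 173 steps computed alike: a median move of -6.6 kcal/mol, eight of ten from -7.9 kcal/mol to -5.7 kcal/mol: this step lies inside that span. What to allow for on a next step of this class computed alike: 1.3 kcal/mol around the barrier at B3LYP/def2-SVP with the class's median added, as in eight of ten or more of these steps. On this step itself 10.6 kcal/mol with the median added gives 4.0 kcal/mol, 0.6 kcal/mol from the 4.6 kcal/mol at B3LYP-D3(BJ)/def2-SVP: within that allowance; without the median added the miss is 6.0 kcal/mol; this step is one of the 173 steps counted.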